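`CS[B:1](SC)[CH2:9][C:8](C)=[O:5]`

Boron B1 carries two methylthio groups, each bound through sulfur, and the methylene carbon C9; next to C9 stands the carbonyl carbon C8, which bears a methyl group and the oxygen O5, as drawn in `CS[B:1](SC)[CH2:9][C:8](C)=[O:5]>>CS[B:1](SC)[O:5][C:8](C)=[CH2:9]`. The step drawn here, read from left to right, is a 1,3-shift of boron from carbon to oxygen in an alpha-boryl ketone. The reactant is neutral and open-chain, with each atom free of formal charge. Its reacting atoms form the chain B1, C9, C8, O5, in which B1 has three neighbours, two sulfur atoms and C9, and is joined to no oxygen. C9 has four neighbours: B1, C8 and two hydrogens. C8 has three neighbours, the methyl carbon, C9 and O5, and is double-bonded to O5, which has no other neighbour. Between the two ends of the chain, B1 and O5, lie C9 and C8. Four bonds change in the step. The B1-O5 bond forms and the B1-C9 bond breaks. The C9-C8 bond rises to a double bond, and the C8-O5 bond drops to a single bond. Neither methylthio group changes any bond, the methyl group stays on C8, and each hydrogen stays on its carbon. In the product, B1 bears O5 in place of C9, O5 links B1 to C8, and C9 is a terminal methylene carbon double-bonded to C8.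
Counted from the reactant at its lowest located minimum: electronic energies, gas phase, geometries from B3LYP-D3(BJ)/def2-SVP throughout. At B3LYP-D3(BJ)/def2-SVP this step's barrier is 27.7 kcal/mol, at ωB97M-V/def2-TZVP 24.3 kcal/mol: a move by -3.4 kcal/mol. Of its class 50 steps are computed alike: for them that move has a median of -1.9 kcal/mol, and eight of ten lie between -2.9 kcal/mol and -0.8 kcal/mol: this step lies under the lower end of that span. What to allow for on a next step of this class computed alike: 1.1 kcal/mol around the barrier at B3LYP-D3(BJ)/def2-SVP with the class's median added, as in eight of ten or more of these steps. For this step the sum did not come within the allowance: 25.8 kcal/mol, 1.5 kcal/mol from its barrier at ωB97M-V/def2-TZVP; taken as it is, the barrier at B3LYP-D3(BJ)/def2-SVP misses that at ωB97M-V/def2-TZVP by 3.4 kcal/mol; this step is one of the 50 steps counted.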